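`O=[C:3]([NH2:2])[CH2:7][C@H]1CO1`

C7-H2 has to be made, and N2-H2 and C3-C7 have to be broken, in the reaction `O=[C:3]([NH2:2])[CH2:7][C@H]1CO1>>C1O[C@H]1[CH3:7].O=[C:3]=[NH:2]`. A carbon-hydrogen bond forms, a carbon-carbon bond breaks, a hydrogen-nitrogen bond breaks and a carbon-nitrogen single bond becomes a double bond: this step and the other members of its class, steps that start from one molecule, taken from two public data sets and computed anew, share this pattern of bonds. The sorting looks at the changing bonds and at which of them share an atom, at nothing beyond in the molecule; the members hold up to 9 non-hydrogen atoms. The case concerns a single reactant, a primary amide that carries an epoxide on its side chain. Its carbonyl carbon C3 bears the carbonyl oxygen, the amide nitrogen N2 and the methylene carbon C7. N2 bears two hydrogens, and H2 is one of them. C7 bears two hydrogens of its own and joins C3 to the stereogenic carbon of the epoxide, a three-membered ring of two carbons and one oxygen, whose other carbon is a methylene group. As drawn, the loss of C3-C7 divides the reactant into two molecules. N2-H2 breaks and C7-H2 forms, so H2 passes from nitrogen to carbon, and N2-C3 rises to a double bond. At the saddle point C3, N2, H2 and C7 form a ring of four atoms. One product is methyloxirane, in which C7 is now a methyl group on the epoxide carbon, with the former H2 as its third hydrogen. The other is isocyanic acid, in which C3 bears two double bonds, one to oxygen and one to N2, and N2 bears one hydrogen. The two barriers are taken from the minimum at the reactant end of the path; one level serves throughout, B3LYP-D3(BJ)/def2-SVP, for geometries and harmonic frequencies too; free energies are for an ideal gas at 1 atm, 298.15 K; in this class one molecule passes through the saddle point. To reach a free energy of activation the electronic barrier is corrected for zero-point energy, for thermal enthalpy and, through minus the temperature times its change, for entropy. For this step the calculation gives 82.3 kcal/mol in electronic energy and 77.2 kcal/mol in free energy: its correction is -5.1 kcal/mol. 163 of this class's steps give a median correction of -5.2 kcal/mol; their middle four fifths span -7.4 kcal/mol to -3.5 kcal/mol; the step told here lies inside that range. On a further step of the class take 5.2 kcal/mol off the electronic barrier and keep a margin of 2.2 kcal/mol: that held in at least four of five counted steps. The rule's answer for this step is 77.1 kcal/mol, the calculated barrier 77.2 kcal/mol; they part by 0.1 kcal/mol: inside the margin.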